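The forecaster saw two drawn reactants, `[NH:6]=[CH2:5]` and `C=[C:8](C)[C:3](=O)NO`, the product `C=[C:8](C)[CH2:5][NH:6][C:3](=O)NO`, and the list of bonds that change; it saw no geometry and no energy of the calculation. The drawn structures give the bookkeeping. C5-C8 forms and N6-C3 forms, while C3-C8 breaks, and the double bond C5-N6 of the imine drops to a single bond. The four labelled atoms make up a ring of four at the transition state, and the imine unit stands in the product between the two carbon atoms that were bonded in the reactant.

The forecaster reasoned that the bond to be cleaved joins two trigonal carbon atoms and was thought to be reinforced by conjugation of the alkene with the carbonyl group. It reasoned that a ring of four atoms would force the forming and breaking bonds into poor geometries together. The forecaster thought that the nitrogen atom could begin to add to the carbonyl carbon as the carbon-carbon bond loosened, and that the developing amide character should give some help. This help was expected to be insufficient, since the forecaster judged that two closed-shell reactants would have nothing stored to release. From the tight coupling of bond making and bond breaking, and from the absence of a strong driving force, the forecaster concluded that the transition state should lie near the middle. The cleaving carbon-carbon bond was expected to be substantially stretched there, and the new nitrogen-carbon bond was expected to be partly made.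

The geometry comes next. The saddle point of the calculation shows 1.92 Å for C5-C8 and 1.55 Å for N6-C3 and 1.77 Å for C3-C8 at the transition state. What the bond orders mean has to be said once: the charges are IAO charges and the bond orders are of Wiberg's kind, in the IAO basis, at B3LYP-D3(BJ)/def2-SVP on the data set's geometries. On the two new bonds: the bond order of C5-C8 at the transition state, 0.47, is smaller than that of N6-C3, 0.79. For the bond that is cleaved the calculation gives a bond order of 0.62 for C3-C8 at the transition state, and for the former imine double bond a bond order of 1.28 for C5-N6. Expressed as shares of the change between reactant and product: N6-C3 has made 68% of its change in bond order, and C3-C8 has made 37% of its change in bond order. For all three: on average the three forming and breaking bonds stand at 51% of their change in bond order. The calculation also gives a synchronicity of 0.83 at the transition state.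

The question of height needs a convention: the level is B3LYP-D3/TZVP in the gas phase and the energies are given in electronic energy, unless something else is named; a barrier is counted from the separate reactants, each as the data set optimised it on its own. The saddle point and the energies, at B3LYP-D3/TZVP, come from the RGD1 data set, which assigned the saddle point to this reaction with a trained classifier and reports no path followed from it at a DFT level; ours, on the data set's geometries, are the bond orders and charges, at B3LYP-D3(BJ)/def2-SVP. The calculation gives a barrier of 68.0 kcal/mol in electronic energy at B3LYP-D3/TZVP in the gas phase (above the separate reactants, each as the data set optimised it on its own). For the balance of the two sides it gives a reaction energy in electronic energy at B3LYP-D3/TZVP in the gas phase (between the molecules of the two sides, each as the data set optimised it on its own) that comes to -27.7 kcal/mol. At this level the reaction runs further downhill than the forecaster expected in assuming no strong driving force. The way back has a reverse barrier in electronic energy at B3LYP-D3/TZVP in the gas phase (above the product as the data set optimised it on its own) that comes to 95.7 kcal/mol.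

The verdicts can now be taken item by item. On the height: the blind forecast of 58.0 kcal/mol for the barrier in electronic energy at B3LYP-D3/TZVP in the gas phase (above the separate reactants, each as the data set optimised it on its own) was 10.0 kcal/mol too low. On the place of the saddle point between the two sides: the blind forecast that the transition state would be central holds: the transition state is central. On the new bond from nitrogen to the carbonyl carbon: the blind forecast of 1.85 Å for N6-C3 at the transition state was 0.30 Å too long. On the carbon-carbon bond that is cleaved: the forecast of 2.05 Å for C3-C8 was 0.28 Å too long.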